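In `C[c:9]1nc[cH:7][n:5][n:3]1.CS[C:1]#[C:6]C>>CS[c:1]1[c:9](C)nc[cH:7][c:6]1C.[N:5]#[N:3]`, which bonds have to be made and which broken among C9, C7, C1, C6, N3 and N5, and what are the molecules on each side?

The step drawn here, read from left to right, is a Diels-Alder reaction of a triazine or pyridazine with an alkyne in which dinitrogen leaves in the same kinetic step. From the saddle point the path followed at this level leads down to the aromatic ring and dinitrogen and passes the bicyclic adduct's geometry without stopping at a minimum.

C9-C1 and C7-C6 are the new bonds on the product side, and C9-N3 and N5-C7 are lost. On the left stands `C[c:9]1nc[cH:7][n:5][n:3]1`, a triazine, whose six-membered ring holds three nitrogen atoms. N3 and N5 are neighbours in that ring, with N3 bonded to C9 and N5 bonded to C7, and the third nitrogen, which carries no label, is bonded to C9 on its other side. C9 bears a methyl group and C7 bears a hydrogen. Its partner `C[C:6]#[C:1]SC` is the alkyne, drawn with a triple bond between C1 and C6: C1 bears a methylthio group through sulfur, and C6 bears a methyl group. On the right stands `CS[c:1]1[c:6](C)[cH:7]cn[c:9]1C`, a pyridine, whose six-membered ring has one nitrogen atom. In that ring C1 stands between C9 and C6, and C6 stands between C1 and C7. Beside it stands `[N:5]#[N:3]`, dinitrogen, made up of N3 and N5.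

The comparison is of electronic energies in the gas phase; both levels are run on one set of geometries, from B3LYP-D3(BJ)/def2-SVP; a reaction energy is the difference between the separate, relaxed molecules of the two sides. From B3LYP-D3(BJ)/def2-SVP to ωB97M-V/def2-TZVP this step's reaction energy goes from -94.0 kcal/mol to -96.4 kcal/mol: a shift of -2.4 kcal/mol. In this class, with 156 steps counted, the median shift is -2.1 kcal/mol and eight of ten fall between -3.2 kcal/mol and -1.1 kcal/mol; among those counted, this step lies inside that span. As to a further step of the class, its reaction energy at B3LYP-D3(BJ)/def2-SVP less 2.1 kcal/mol stands for the one at ωB97M-V/def2-TZVP, give or take 1.1 kcal/mol (how far the span above reaches from its median); it is the shift's spread that the margin measures: how near either level comes to the true value is another matter. For this step the rule yields -94.0 kcal/mol less 2.1 kcal/mol, that is -96.1 kcal/mol, against -96.4 kcal/mol at ωB97M-V/def2-TZVP; the difference, 0.3 kcal/mol, is inside the margin.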